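`C1CC([CH2:8][N+:2]#[C-:7])C1`

C8-C7 has to be made and C8-N2 has to be broken in `C1CC([CH2:8][N+:2]#[C-:7])C1>>C1CC([CH2:8][C:7]#[N:2])C1`. The step drawn here, read from left to right, is a rearrangement of an isocyanide to a nitrile.

Notes to self on what is drawn. One molecule goes in, one molecule comes out, and nothing else enters the equation. Left side, `[C-:7]#[N+:2][CH2:8]C1CCC1`: a cyclobutane ring carrying a side chain of three heavy atoms, in the order C8, N2, C7. Right side, `[N:2]#[C:7][CH2:8]C1CCC1`: the same ring with a side chain of three heavy atoms, now in the order C8, C7, N2. Both sides count six carbons, one nitrogen and nine hydrogens, so the two are isomers.

Reading the reactant atom by atom. C8 is a methylene carbon: two hydrogens, one bond to a ring carbon, one bond to N2. N2 carries a formal plus charge and has two neighbours, C8 and C7. C7 carries a formal minus charge and is the terminal atom, triple-bonded to N2 and bearing nothing else. The two formal charges cancel, and the molecule is neutral overall.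

Now the product. C8 is still a methylene carbon with its two hydrogens and its bond to the ring, and its remaining bond goes to C7. C7 has two neighbours, C8 and N2. N2 is the terminal atom, with no hydrogen and no substituent. The product is drawn with no formal charges at all.

Bookkeeping: two bonds change, one forms and one breaks, and both sit on C8. C8-N2 breaks and C8-C7 forms. A triple bond between N2 and C7 is drawn on both sides.

What the reacting atoms bear: the one group beyond hydrogen is the cyclobutyl group on C8. N2 and C7 carry no groups of their own. The ring has four carbons: one bonded to the side chain and bearing one hydrogen, and three methylene carbons. Every ring bond is drawn the same on both sides. C8 trades N2 for C7 as its neighbour, and the ring stays attached to C8 in both structures.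

At B3LYP-D3(BJ)/def2-SVP in the gas phase: electronic energies, counted from the minimum at the reactant end of the path; a bond's progress is the share made of its change in Wiberg bond order between the path's two ends. This step's barrier is 42.8 kcal/mol and its reaction energy -20.1 kcal/mol. At the saddle point C8-C7 measures 1.82 Å (bond order 0.52) and C8-N2 measures 1.86 Å (bond order 0.45). The 195 steps of its class, computed alike, have a median of 61% for how far the two forming and breaking bonds have come at the saddle point, and eight of ten lie between 53% and 62%; here it is 53% on the mean: this step lies at the lower edge of that span, within a point of its end. From class to class: of the 87 classes computed alike, the third whose median reaction energies are the most downhill (-107.9 kcal/mol to -31.5 kcal/mol) has its classes' saddle points at a median of 27%, the middle third 39%, the third at the uphill end (-9.5 kcal/mol to +39.7 kcal/mol) 51%; this step's class, at -19.3 kcal/mol, is of the middle third; for related steps textbooks know this direction, the more downhill the earlier the saddle point, as the Hammond postulate. In this step's class the bonds have come within 8 points of the class's median in eight of ten or more of the steps: so much to allow for on a next step of the class.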